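Bonds by label, from `FC(F)(F)c1cccc(/[C:3]([CH:7]=[CH2:4])=[CH:6]/[CH:1]=[CH:9]\[CH3:2])c1>>FC(F)(F)c1cccc([C:3](=[CH:7]/[CH3:4])/[CH:6]=[CH:1]\[CH:9]=[CH2:2])c1`. H2-C4 forms. H2-C2 breaks. As drawn, from left to right, this step is a [1,7]-sigmatropic hydrogen shift.

Reading the reactant, `[CH2:4]=[CH:7]/[C:3](=[CH:6]\[CH:1]=[CH:9]/[CH3:2])c1cccc(C(F)(F)F)c1`, for my own notes: it is an open-chain triene with an aryl substituent. The chain runs C4, C7, C3, C6, C1, C9, C2, seven carbons in a row. Three double bonds stand along it, C7-C4, C6-C3 and C9-C1, with one single bond between each neighbouring pair. The two ends are the atoms to keep straight. C4 is a methylene end with two hydrogens, bonded to C7. C2 is a methyl group on C9, with three hydrogens, and H2 is one of them. So the hydrogen that moves starts on the methyl carbon and its target is the methylene carbon at the far end of the same chain.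

The atoms in between carry little. C7, C6, C1 and C9 bear one hydrogen each. C3 bears no hydrogen; its substituent is a phenyl ring with a trifluoromethyl group meta to the chain. No bond of that ring or of the trifluoromethyl group is on the list of changes, and no carbon-carbon bond forms or breaks anywhere in the step.

In the product, `[CH2:2]=[CH:9]/[CH:1]=[CH:6]\[C:3](=[CH:7]/[CH3:4])c1cccc(C(F)(F)F)c1`, the former H2 is bonded to C4, which is now a methyl group on C7, and C2 is now a methylene end. C2-C9, C1-C6 and C3-C7 rise to double bonds. C9-C1, C6-C3 and C7-C4 drop to single bonds.

In this class one molecule passes through the saddle point; level, geometries and harmonic frequencies: B3LYP-D3(BJ)/def2-SVP, gas phase; both barriers count from the reactant at its lowest located minimum. Vibrations keep half a quantum each even at absolute zero: the zero-point energy; its change on the way to the saddle point goes into the barrier. 21.8 kcal/mol in electronic energy, 19.5 kcal/mol with zero-point energy: a correction of -2.3 kcal/mol. In the 333 reactions counted for this class the median correction is -2.6 kcal/mol, four in five from -3.0 kcal/mol to -2.2 kcal/mol. Among these reactions a correction of -2.6 kcal/mol brought the electronic barrier to the one with zero-point energy, within a margin of 0.4 kcal/mol, in at least four cases in five. 21.8 kcal/mol less 2.6 kcal/mol leaves 19.2 kcal/mol; computed: 19.5 kcal/mol; the gap, 0.3 kcal/mol, lies inside the margin.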